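Which bonds have to be made and broken in `C[C:5](C)=[C:9]=O.CC(Cl)=[C:3]=[O:6]>>C/C(Cl)=[C:3]1\[C:5](C)(C)[C:9](=O)[O:6]1`? Two bonds form: C5-C3 and C9-O6. Nothing breaks outright. C5-C9 drops to a single bond, and C3-O6 drops to a single bond. All four changes belong to the same step, and you can read each of them off the labels.

What are the two partners? Both are ketenes, each with a chain of three atoms joined by two double bonds, running carbon, carbon, oxygen. In dimethylketene, `C[C:5](C)=[C:9]=O`, C5 carries the two methyl groups and C9 is the central carbon. In methylchloroketene, `CC(Cl)=[C:3]=[O:6]`, the end carbon carries a methyl group and a chlorine, C3 is the central carbon and O6 is the oxygen.

Which double bond of each partner takes part? Dimethylketene offers its carbon-carbon double bond, C5-C9, and its oxygen stays on C9 as a carbonyl group. Methylchloroketene offers its carbon-oxygen double bond, C3-O6, and its carbon-carbon double bond stays in place. So the two partners react through different double bonds.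

Now walk around the product, `C/C(Cl)=[C:3]1/[O:6][C:9](=O)[C:5]1(C)C`. Start at C3, go to C5, on to C9, on to O6, and back to C3. The product as drawn has a four-membered ring, made of three carbons and one oxygen. What has become of each atom? C5 now bears its two methyl groups and two ring bonds. C9 is a carbonyl carbon bound to the ring oxygen O6, so the ring is a lactone. C3 stands in the ring and keeps a double bond outward to the carbon with the methyl group and the chlorine. Does any atom leave? None does: the product holds every atom of both partners, and you find no formal charge on any structure as drawn.

No structure was relaxed in a solvent: each number there rests on single points at the gas-phase geometries and is set against the gas phase; energies are electronic, at B3LYP-D3(BJ)/def2-SVP, the barrier counted from the complex of the two partners; 0.5 kcal/mol or less counts as about the same. The calculation gives this step a barrier of 23.0 kcal/mol in the gas phase. Acetonitrile lowers the barrier by 9.1 kcal/mol in the conductor-like model and lowers it by 8.8 kcal/mol in SMD. Toluene lowers the barrier by 4.7 kcal/mol in the conductor-like model and lowers it by 3.7 kcal/mol in SMD. In the conductor-like model the barrier comes out 4.4 kcal/mol lower in acetonitrile than in toluene. The charges are IAO charges. As drawn, the labelled atoms are C5 and C9 of dimethylketene and C3 and O6 of methylchloroketene, and at them C5-C3 and C9-O6 form, and C5-C9 and C3-O6 each drop to a single bond. At the transition state the labelled atoms bear 0.13 e more charge, signs aside, than at the reactant end of the path. In every 100 of the 2,962 steps computed alike whose labelled atoms bear over 0.10 e more charge, signs aside, at the transition state, acetonitrile in the conductor-like model lowers the barrier in 71, raises it in 9 and leaves it about the same in 20: this step belongs to the 71 with the lower barrier; in SMD acetonitrile lowers this step's barrier.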